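Two molecules, two ways to join them. I start from the azide `COC(=O)C[N:4]=[N+:2]=[N-:3]` and the alkyne `c1cc([C:1]#[CH:7])ccn1`. I read the labels. In the azide, N4 carries the methylene that leads on to the ester group, N2 is the central nitrogen, and N3 is the terminal nitrogen. In the alkyne, C1 carries the pyridine ring and C7 is the end carbon with its hydrogen. Both ends of the azide must bond to the alkyne, and the two carbons can pair with those two ends in two ways.

I write down one way: `COC(=O)C[N:4]=[N+:2]=[N-:3].c1cc([C:1]#[CH:7])ccn1>>COC(=O)C[n:4]1[n:2][n:3][cH:7][c:1]1-c1ccncc1`. Here N4-C1 forms and N3-C7 forms. This is the path with the substituted carbon at the substituted nitrogen. Now the other way: `COC(=O)C[N:4]=[N+:2]=[N-:3].c1cc([C:1]#[CH:7])ccn1>>COC(=O)C[n:4]1[n:2][n:3][c:1](-c2ccncc2)[cH:7]1`. Here N4-C7 forms and N3-C1 forms. This is the path with the substituted carbon at the terminal nitrogen. Each path makes two new bonds, and each closes a ring of five atoms. The products differ in the place of the pyridine ring: `COC(=O)Cn1nncc1-c1ccncc1` on one path, `COC(=O)Cn1cc(-c2ccncc2)nn1` on the other.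

What is open? How long are the forming bonds at each transition state? How high is each barrier? Can one path be named ahead of the other?

I take the substituted nitrogen first. On this path N4 meets C1, the carbon with the pyridine ring, and N3 meets C7. At the saddle point, which of the two distances is the longer? N4-C1 at the transition state of the substituted carbon at substituted nitrogen path, 2.25 Å, is longer than N3-C7, 2.09 Å. I note both lengths and move on.

Now the terminal nitrogen. The pairing is crossed: N4 meets C7, and N3 meets C1. Again I ask which distance is the longer at the saddle point. N3-C1 at the transition state of the substituted carbon at terminal nitrogen path, 2.28 Å, is longer than N4-C7, 2.11 Å.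

I have the lengths. Now I want the height of each transition state. What follows is electronic energy at ωB97M-V/def2-TZVP on geometries from B3LYP-D3(BJ)/def2-SVP in the gas phase wherever nothing else is named, with each barrier counted from the separated molecules. Side by side, the barrier in electronic energy above the separated molecules at ωB97M-V/def2-TZVP//B3LYP-D3(BJ)/def2-SVP in the gas phase on the substituted carbon at substituted nitrogen path, 19.1 kcal/mol, and that on the substituted carbon at terminal nitrogen path, 19.3 kcal/mol, are about the same. Next, the gap itself. In the calculation, the barrier in electronic energy above the separated molecules at ωB97M-V/def2-TZVP//B3LYP-D3(BJ)/def2-SVP in the gas phase of the substituted carbon at terminal nitrogen path and that of the substituted carbon at substituted nitrogen path lie 0.2 kcal/mol apart, which counts as about the same. Can I name one path from that? The substituted carbon at substituted nitrogen path and the substituted carbon at terminal nitrogen path lie too close to name a winner.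

I leave the energies for a moment and turn to the structures at the saddle points. To judge how far the bonds have come I need a measure. By bond order is meant the Wiberg bond order in the IAO basis, at B3LYP-D3(BJ)/def2-SVP. Where does each transition state stand on the way from reactants to products? The transition state is early in both paths. And the two forming bonds, path by path, in their share of change and their balance? The two paths are about the same in the mean share of their change in bond order that the two forming bonds have made and the synchronicity, all at the transition state.

What remains is what a path holds by itself. On the path with the terminal nitrogen, I return to the pair N4-C7 and N3-C1. How does their progress compare? N4-C7 and N3-C1 are about equally far along at the transition state of the substituted carbon at terminal nitrogen path.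

Now the other end of each path. Both rings are closed, and C1-C7, drawn triple in the alkyne, now sits inside the ring. Where do the two products lie in energy? The reaction energy in electronic energy between the separate, relaxed molecules of the two sides at ωB97M-V/def2-TZVP//B3LYP-D3(BJ)/def2-SVP in the gas phase on the substituted carbon at terminal nitrogen path, -76.0 kcal/mol, is lower than that on the substituted carbon at substituted nitrogen path, -74.3 kcal/mol.

One more pair of barriers remains, from the method behind the geometries. The barrier in electronic energy above the separated molecules at B3LYP-D3(BJ)/def2-SVP in the gas phase on the substituted carbon at substituted nitrogen path, 11.8 kcal/mol, is lower than that on the substituted carbon at terminal nitrogen path, 14.0 kcal/mol.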